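`C[N+:5](=[CH2:10])[CH-:6]/[CH:3]=[C:9](/c1cccc(F)c1)[CH3:2]`

Take H2-C10, the bond to be made, and H2-C2, the bond to be broken, in `C[N+:5](=[CH2:10])[CH-:6]/[CH:3]=[C:9](/c1cccc(F)c1)[CH3:2]>>C[N:5]([CH3:10])/[CH:6]=[CH:3]\[C:9](c1cccc(F)c1)=[CH2:2]`. The step drawn here, read from left to right, is a [1,6] shift of hydrogen from a methyl group, cis to the dipole on the far carbon of the vinyl group, to the methylene end of a vinyl azomethine ylide, giving an N-methyl-1-aminodiene. What do you have on the left? A vinyl azomethine ylide, with a formal plus charge on N5 and a formal minus charge on C6. C10 is the methylene carbon, joined to N5 by a double bond, and C2 is the carbon of the methyl group on C9. And on the right? An uncharged diene with an amine nitrogen, N5, on its end. Where is H2 on each side? On the left it belongs to the methyl group at C2; on the right it belongs to C10, which is now a methyl carbon, and C2 is a methylene end with two hydrogens. What does that ask of the heavy atoms? N5-C10 drops to a single bond, and C9-C3 drops to a single bond. C2-C9 rises to a double bond, and C3-C6 rises to a double bond. N5 and C9 stand cis across C3-C6 in the product as drawn. What else sits at the atoms involved? C9 bears a meta-fluorophenyl group, and N5 bears a methyl group of its own, so the product has two methyl groups on nitrogen. Neither side carries a formal charge on the right of the arrow, and the ylide's pair of charges has no counterpart there. In this class one molecule becomes another; energies, geometries and harmonic frequencies alike come from B3LYP-D3(BJ)/def2-SVP, gas phase; the two reaction energies told here are taken between the reactant and the product, each at its lowest located minimum, as the product side's energy less the reactant side's; ideal gases, 1 atm for each species, 298.15 K: so the free energies are defined; the entropy term is the step's change of entropy times minus the temperature, and entropy that is lost gives that term a plus sign. A correction of +1.9 kcal/mol leads from this step's reaction energy of -18.1 kcal/mol in electronic energy to -16.2 kcal/mol in free energy. The entropy term alone comes to +1.4 kcal/mol: as many molecules leave as entered, and what changes is mostly vibration; what is left of the correction, +0.5 kcal/mol, is zero-point energy and thermal enthalpy. Class aside, over 17,607 computed steps in which one molecule becomes another, none larger than 26 non-hydrogen atoms, the corrections centre on a median of +0.1 kcal/mol, with four in five between -1.6 kcal/mol and +3.1 kcal/mol; without a class to go by, the rule by the count of molecules gives the estimate: the electronic reaction energy itself, with a margin of 3.0 kcal/mol. The 127 steps counted for this class have their median correction at +1.4 kcal/mol, and four in five of the corrections lie between +0.3 kcal/mol and +2.5 kcal/mol; the step told here stands inside that range. The reaction energy in free energy of a further step of this class is estimated as its electronic reaction energy plus 1.4 kcal/mol, the margin being 1.1 kcal/mol, the greatest distance from the median inside that range; at least four in five of the counted steps lie within it; the two margins come from how far the corrections scatter; the error of the level itself is in neither; 1.1 kcal/mol on a median correction of 1.4 kcal/mol: more than half: what the class adds for a further step is the direction of the correction more than a number. Worked on this step, the rule by the count of molecules keeps -18.1 kcal/mol; the calculation has -16.2 kcal/mol; the two lie 1.9 kcal/mol apart, inside the count's margin of 3.0 kcal/mol. The class's rule, worked likewise: -18.1 kcal/mol plus 1.4 kcal/mol gives -16.7 kcal/mol, and that lies 0.5 kcal/mol from the computed -16.2 kcal/mol, inside the class's margin of 1.1 kcal/mol; the nearer estimate is the class's.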